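Let us start with what is drawn. On the left of the board stand `NC[CH:1](N)[N:9]=O` and `C[NH:5]O`. In the nitroso compound, C1 carries an amino group, an aminomethyl group, a hydrogen and the nitroso group, which is attached through N9. In its partner, N5 carries a methyl group, a hydroxyl group and H5. On the right of the board stand `C[N:5](O)[N:9]=O` and `NC[CH2:1]N`. There the nitroso group sits on N5, beside the methyl group and the hydroxyl group, and C1 carries the former H5 in the place of N9.

Comparing the two sides, we can list the bonds. C1-H5 forms and N5-N9 forms. H5-N5 breaks and C1-N9 breaks. So the nitroso group and H5 trade places between C1 and N5. All four changes belong to one step, and the reacting atoms C1, H5, N5 and N9 form a ring of four atoms at the transition state.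

What should happen, going by the structures alone? The forecaster reasoned that this exchange should be costly. The forecaster argued that a hydrogen on nitrogen would be protic and that the carbon receiving it would be no acidic site. A four-center ring was expected to add to the cost. The forecaster reasoned that the amino push at C1 would help N9 to leave. Loss of N9 from C1 was thought to be the easy part once N9 had found a new partner. The forecaster pictured the lone pair of N5 adding to the electrophilic N9. The forecaster concluded that N5-N9 should form first, and that C1-N9 should yield afterwards. The hydrogen shift from N5 to C1 was thought to trail as a final correction of charge. The forecaster expected a single saddle with two stages along the path, the nitroso transfer and then the hydrogen shift. The forecaster judged that the transition state should be central, since the leading bond would be partly made while the departing bond would only begin to stretch.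

Now we walk the path, and we fix our terms for it. Unless something else is named, an energy here is an electronic energy at B3LYP-D3(BJ)/def2-SVP in the gas phase, and a barrier is counted from the complex of the two partners. Bond orders are Wiberg bond orders in the IAO basis and charges are IAO charges.

We watch all four bonds, and our opening stop lies in the middle of the stretch where they change. What do the two bonds at N9 look like there, and where does H5 stand? At 50% of the stretch of the path in which the bonds change the electronic energy at B3LYP-D3(BJ)/def2-SVP in the gas phase is 47.9 kcal/mol above the complex of the two partners, with C1-H5 at 1.87 Å (bond order 0.07), N5-N9 at 1.91 Å (0.49), H5-N5 at 1.04 Å (0.80), C1-N9 at 2.33 Å (0.50).

Next we want the top of the climb. Where on the path does it lie? The transition state comes at 58% of the stretch of the path in which the bonds change. And how high is it? The calculation gives a barrier of 55.4 kcal/mol in electronic energy above the complex of the two partners at B3LYP-D3(BJ)/def2-SVP in the gas phase. Beside it stands a barrier of 68.2 kcal/mol in electronic energy above the complex of the two partners at ωB97M-V/def2-TZVP//B3LYP-D3(BJ)/def2-SVP in the gas phase. On the height, the blind forecast of 38.0 kcal/mol for the barrier in electronic energy above the complex of the two partners at B3LYP-D3(BJ)/def2-SVP in the gas phase lies 17.4 kcal/mol under the calculated value. The blind forecast that the transition state would be central holds: judged by how far the bond changes have come, the transition state is central.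

Now for the sequence. We take the two bonds at N9 and ask where each one reaches the midpoint of its change. C1-N9 reaches half of its change at 52% of the stretch of the path in which the bonds change. N5-N9 reaches half of its change at 77% of that stretch. Concerning these two bonds, the blind forecast that N5-N9 would change before C1-N9 along the path does not hold: along the path N5-N9 lags behind C1-N9.

We still have the two bonds of H5 to look at. With that atom in view, along the path H5-N5 and C1-H5 change together. What form does the whole path take? The blind forecast that the path would run in two stages does not hold: along the path the bonds change in one stage.

One more stop, beyond the saddle point, lets us look at the same four bonds again. At 75% of the stretch of the path in which the bonds change the electronic energy at B3LYP-D3(BJ)/def2-SVP in the gas phase is 27.3 kcal/mol above the complex of the two partners, with C1-H5 at 1.08 Å (bond order 0.86), N5-N9 at 1.84 Å (0.69), H5-N5 at 1.83 Å (0.04), C1-N9 at 2.55 Å (0.02). At 75% of that stretch the path is not yet at its end: the energy there lies 42.5 kcal/mol above the minimum at the product end of the path. The step has a reaction energy in electronic energy between the minima at the two ends of the path at B3LYP-D3(BJ)/def2-SVP in the gas phase that comes to -15.2 kcal/mol.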